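`C[Se:2]C.CC(C)[C:4](=[O:7])[O:9][OH:5]`

Let us start with what stands on the reacting atoms. Se2 carries two methyl groups and nothing else. In the other molecule, C4 carries an isopropyl group, a doubly bonded O7 and a singly bonded O9; O9 is joined to O5, and O5 bears H5. We write the step on the board: `C[Se:2]C.CC(C)[C:4](=[O:7])[O:9][OH:5]>>C[Se:2](C)=[O:5].CC(C)[C:4]([OH:7])=[O:9]`.

The step drawn here, read from left to right, is an oxidation of a selenide to the selenoxide by a peracid.

Now we read the two sides against each other. Se2-O5 forms and O5-O9 breaks, so O5 passes from the acid to selenium. O5-H5 breaks and H5-O7 forms, so H5 ends up on the oxygen that was doubly bonded. C4-O7 drops to a single bond, and O9-C4 rises to a double bond.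

We have one saddle point for this step, with the minima on both sides, optimised at B3LYP-D3(BJ)/def2-SVP in the gas phase. Every other level on our list is a single point on those structures. From the drawing alone we cannot read a height, so we put the open questions up. How high is this saddle point? When we change the basis set, what happens to the barrier? And when we change the functional? Unless the sentence names something else, read every energy as electronic energy at B3LYP-D3(BJ)/def2-SVP in the gas phase and every barrier as measured from the separated molecules.

We begin with the two levels that keep the functional of the geometry and change only the basis set. In electronic energy in the gas phase, the change from B3LYP-D3(BJ)/def2-SVP to B3LYP-D3(BJ)/6-31G(d)//B3LYP-D3(BJ)/def2-SVP moves the barrier, counted from the separated molecules, by 0.1 kcal/mol: the two values count as about the same. Then, in electronic energy in the gas phase, the change from B3LYP-D3(BJ)/def2-SVP to B3LYP-D3(BJ)/def2-TZVP//B3LYP-D3(BJ)/def2-SVP moves the barrier, counted from the separated molecules, by 0.1 kcal/mol: the two values count as about the same.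

Next on the list is a level that changes functional and basis set both. In electronic energy in the gas phase, the change from B3LYP-D3(BJ)/def2-SVP to M06-2X/6-31G(d)//B3LYP-D3(BJ)/def2-SVP raises the barrier, counted from the separated molecules, by 13.7 kcal/mol.

Two levels remain, each with a new functional on the basis set of the geometry. In electronic energy in the gas phase, the change from B3LYP-D3(BJ)/def2-SVP to PBE0-D3(BJ)/def2-SVP//B3LYP-D3(BJ)/def2-SVP raises the barrier, counted from the separated molecules, by 3.7 kcal/mol. Then, in electronic energy in the gas phase, the change from B3LYP-D3(BJ)/def2-SVP to ωB97X-D/def2-SVP//B3LYP-D3(BJ)/def2-SVP raises the barrier, counted from the separated molecules, by 10.7 kcal/mol.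

So what are the barriers themselves? We write them down with the geometry's own level at the head and the others in the same order: keeping the structures of the saddle point and of the minima on both sides as B3LYP-D3(BJ)/def2-SVP gave them, the barrier in electronic energy above the separated molecules in the gas phase is 2.2 kcal/mol at B3LYP-D3(BJ)/def2-SVP, 2.1 kcal/mol at B3LYP-D3(BJ)/6-31G(d), 2.3 kcal/mol at B3LYP-D3(BJ)/def2-TZVP, 15.9 kcal/mol at M06-2X/6-31G(d), 5.9 kcal/mol at PBE0-D3(BJ)/def2-SVP and 12.9 kcal/mol at ωB97X-D/def2-SVP.

One question is left on the board: what lies between the two sides of the drawn equation, taken as relaxed molecules? We keep the same order of levels. The calculation gives a -23.2 kcal/mol reaction energy in electronic energy between the separate, relaxed molecules of the two sides at B3LYP-D3(BJ)/def2-SVP in the gas phase. For the two changes of basis set we write down a -21.5 kcal/mol reaction energy in electronic energy between the separate, relaxed molecules of the two sides at B3LYP-D3(BJ)/6-31G(d)//B3LYP-D3(BJ)/def2-SVP in the gas phase and a -31.1 kcal/mol reaction energy in electronic energy between the separate, relaxed molecules of the two sides at B3LYP-D3(BJ)/def2-TZVP//B3LYP-D3(BJ)/def2-SVP in the gas phase. For the level that changes both, the board carries a -20.1 kcal/mol reaction energy in electronic energy between the separate, relaxed molecules of the two sides at M06-2X/6-31G(d)//B3LYP-D3(BJ)/def2-SVP in the gas phase. Last we note a -23.5 kcal/mol reaction energy in electronic energy between the separate, relaxed molecules of the two sides at PBE0-D3(BJ)/def2-SVP//B3LYP-D3(BJ)/def2-SVP in the gas phase and a -23.3 kcal/mol reaction energy in electronic energy between the separate, relaxed molecules of the two sides at ωB97X-D/def2-SVP//B3LYP-D3(BJ)/def2-SVP in the gas phase.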